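Start with what sits around the reacting atoms in `O=C(OC(C)(C)C)/C=C/C1[C@@H]([C@]2(C)[C@H](C(C)(C)CCC2)CC=1)[CH:5]=[O:1].C1CN2[C:7]N(N=C2C1)c1ccccc1.CO>>C1(/C=C/C(OC(C)(C)C)=O)[C@@H]([C@@]2([C@@H](CC=1)C(C)(C)CCC2)C)[C@H:5]([O-:1])[c:7]1n2CCCc2n[n+]1-c1ccccc1.CO`. C5 is the aldehyde carbon of the substrate, double-bonded to O1. It hangs on a ring carbon of the fused framework. That ring carbon has a quaternary carbon bearing a methyl group on one side, and on the other an alkene carbon that carries the unsaturated tert-butyl ester chain. C7 is the divalent carbon of the phenyltriazolylidene, and it lies between two ring nitrogens, one of which bears the phenyl ring. Methanol stands unchanged on both sides of the drawing.

In the product C5-C7 is a new bond and C5-O1 falls to a single bond. As drawn, O1 carries a negative charge there, and the nitrogen bearing the phenyl ring carries a positive one. The step is an addition of an N-heterocyclic carbene to an aldehyde, with methanol beside the oxygen.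

From the structures alone, the forecaster reasoned that the carbene would be a good but stabilised nucleophile and that the aldehyde would be only moderately electrophilic. It expected the angular methyl group and the phenyl ring to raise the barrier a little. The forecaster reasoned that separated charge would be costly in the gas phase, and that this would make the transition state fairly late. The forecaster thought that a weak contact from methanol to O1 would offset part of that penalty. The forecaster assumed that the partners would lie together in the reactant, and that the barrier would be mainly electronic. For the forming bond, the forecaster judged that late character would draw C5 and C7 in, and that contact between the groups would keep them slightly apart.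

What does the transition state look like? The optimised structure shows C5-C7 measuring 2.06 Å in the transition state, and the product shows C5-C7 measuring 1.54 Å at the end of the path. The blind forecast of 2.00 Å for C5-C7 at the saddle point ended up 0.06 Å too short. GFN2-xTB yielded the Wiberg bond orders. The transition state has a C5-C7 bond order of 0.38 at the saddle and a C5-O1 bond order of 1.58.

How high is the climb? Numbers mean gas-phase free energy (Grimme's treatment of low modes, at 298 K and 1 atm), measured from the path's first minimum; in that minimum the molecules lie together as one complex. Both geometries and energies come from the neural network potential OrbMol v2. The potential aims to copy ωB97M-V/def2-TZVPD. A small network trained on related steps at the potential's target DFT level corrected each electronic energy. The calculation puts the step at a barrier of 12.3 kcal/mol. The blind forecast of 13.0 kcal/mol for the barrier ended up 0.7 kcal/mol too high. For the product side, the computed figure is a 3.5 kcal/mol reaction energy, from start to end of the path, where the products stay together as one complex. The barrier starts from one arrangement and conformer of the partners, and a lower one is not ruled out. Not drawn is a hydrogen bond at all three points, from a hydroxyl hydrogen of the methanol to O1. Thermal terms come from the uncorrected potential.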